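`COc1ccc([C:1]#[N+:9][CH2-:8])cc1.N#CC[CH:7]=[CH2:2]`

Two bonds have to be made: C1-C2 forms between the nitrile ylide carbon and the terminal alkene carbon, and C8-C7 forms between the methylene end of the ylide and the substituted alkene carbon. In `COc1ccc([C:1]#[N+:9][CH2-:8])cc1` the atoms C1, N9 and C8 stand in a row, with C1 attached to the methoxyphenyl ring. In `N#CC[CH:7]=[CH2:2]` the alkene C2-C7 bears a cyanomethyl group on C7. As the ring closes, C2-C7 drops to a single bond, and the five-membered ring of `COc1ccc([C:1]2=[N:9][CH2:8][C@@H:7](CC#N)[CH2:2]2)cc1` results, in which C1 and N9 share a double bond and C7 is a stereocentre.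

How high is the barrier of this step, and how does its value depend on the level at which the energy is evaluated? The saddle point and the minima on both sides were optimised once, and each of the other levels is a single point on those structures. For all energies that come next, the level is B3LYP-D3(BJ)/def2-SVP in the gas phase and the energies are given in electronic energy, unless something else is named; a barrier is counted from the separated molecules.

At the geometry's own level the step has a barrier in electronic energy above the separated molecules at B3LYP-D3(BJ)/def2-SVP in the gas phase that comes to 2.3 kcal/mol. It goes along with a reaction energy in electronic energy between the separate, relaxed molecules of the two sides at B3LYP-D3(BJ)/def2-SVP in the gas phase that comes to -73.3 kcal/mol.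

What do the levels with the other small basis set give? The energy evaluation yields a barrier in electronic energy above the separated molecules at B3LYP-D3(BJ)/6-31G(d)//B3LYP-D3(BJ)/def2-SVP in the gas phase that comes to 0.9 kcal/mol. As a shift, going from B3LYP-D3(BJ)/def2-SVP to B3LYP-D3(BJ)/6-31G(d)//B3LYP-D3(BJ)/def2-SVP, in electronic energy in the gas phase, lowers the barrier, counted from the separated molecules, by 1.4 kcal/mol. The variant whose name lacks the dispersion term gives a barrier in electronic energy above the separated molecules at B3LYP/6-31G(d)//B3LYP-D3(BJ)/def2-SVP in the gas phase that comes to 7.1 kcal/mol. Here going from B3LYP-D3(BJ)/def2-SVP to B3LYP/6-31G(d)//B3LYP-D3(BJ)/def2-SVP, in electronic energy in the gas phase, raises the barrier, counted from the separated molecules, by 4.8 kcal/mol.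

Next comes the triple-zeta basis set, with a barrier in electronic energy above the separated molecules at B3LYP-D3(BJ)/def2-TZVP//B3LYP-D3(BJ)/def2-SVP in the gas phase that comes to 3.9 kcal/mol. In this case going from B3LYP-D3(BJ)/def2-SVP to B3LYP-D3(BJ)/def2-TZVP//B3LYP-D3(BJ)/def2-SVP, in electronic energy in the gas phase, raises the barrier, counted from the separated molecules, by 1.6 kcal/mol.

Two levels remain. For one of them, going from B3LYP-D3(BJ)/def2-SVP to M06-2X/def2-TZVP//B3LYP-D3(BJ)/def2-SVP, in electronic energy in the gas phase, raises the barrier, counted from the separated molecules, by 3.6 kcal/mol. For the other, going from B3LYP-D3(BJ)/def2-SVP to ωB97X-D/def2-SVP//B3LYP-D3(BJ)/def2-SVP, in electronic energy in the gas phase, raises the barrier, counted from the separated molecules, by 2.2 kcal/mol.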